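`CC(C)C[C:7](=[CH2:6])[N-:2][N+:1]#[C:3]C`

An isobutyl group sits on C7 and a methyl group on C3 in the reaction `CC(C)C[C:7](=[CH2:6])[N-:2][N+:1]#[C:3]C>>CC(C)C[C:7]1=[N:2][N:1]=[C:3](C)[CH2:6]1`. The step drawn here, read from left to right, is a 1,5-electrocyclisation of an N-vinyl nitrile imine. The isobutyl group is joined to C7 through its methylene carbon; the next carbon of that group is the branch point and bears two methyl groups. The five reacting atoms form an open chain in the reactant, in the sequence C6, C7, N2, N1, C3. C6 is a methylene end, bearing two hydrogens and joined to C7 by a double bond. C7 has three neighbours: C6, the isobutyl group and N2, to which it is joined by a single bond. N2 bears a formal negative charge and has two neighbours, C7 and N1. N1 bears a formal positive charge and is joined to C3 by a triple bond. C3 is the other end of the chain, and its only other neighbour is the carbon of the methyl group. The two formal charges stand on adjacent nitrogen atoms, and the reactant is neutral overall. The chain ends C3 and C6 have no bond between them in the reactant. In this step C3-C6 forms. C7-C6 drops to a single bond, and N2-C7 rises to a double bond. C3-N1, a triple bond in the reactant, is a double bond in the product. No atom is lost, and the bonds of the isobutyl and methyl groups stay as drawn. New in the product is a five-membered ring, closed by C3-C6, which holds both nitrogen atoms as neighbours and carries no formal charge; C6 is now a ring methylene between C3 and C7.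

Both barriers count from the reactant at its lowest located minimum, at B3LYP-D3(BJ)/def2-SVP in the gas phase, with geometries and harmonic frequencies of that level; in this class one molecule passes through the saddle point. The energy that vibrations keep at absolute zero, the zero-point energy, differs between starting point and saddle point: that difference is added. This reaction's barrier: 17.7 kcal/mol in electronic energy, 16.9 kcal/mol with zero-point energy; the correction is -0.8 kcal/mol. Over 99 counted reactions of the class: a median of -0.7 kcal/mol, -0.8 kcal/mol to -0.5 kcal/mol for four in five. Among these reactions a correction of -0.7 kcal/mol brought the electronic barrier to the one with zero-point energy, within a margin of 0.2 kcal/mol, in at least four cases in five. Here: 17.0 kcal/mol with the median correction, 16.9 kcal/mol by the calculation: 0.1 kcal/mol apart, inside the margin.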